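`[H]/[N:4]=[C:3]([O:9]C)/[C:7](C)=[C:8](/C)O`

What stays the same in both reactions is the skeleton and the move. A methoxy group sits on C3 and travels across to C8. C8-O9 forms and C3-O9 breaks. C7-C8 drops to a single bond and C3-C7 rises to a double bond. The transition state holds a ring of four atoms. I write both out: `[H]/[N:4]=[C:3]([O:9]C)/[C:7](C)=[C:8](/C)O>>C[O:9][C:8](C)(O)[C:7](C)=[C:3]=[NH:4]` and `[H]/[N:4]=[C:3]([O:9]C)/[C:7](C)=[C:8](/C)N>>C[O:9][C:8](C)(N)[C:7](C)=[C:3]=[NH:4]`.

One thing differs: the group on C8. In `[H]/N=C(OC)/C(C)=C(/C)O` it is a hydroxy group, and in `[H]/N=C(OC)/C(C)=C(/C)N` it is an amino group. I note where that group stands: on an atom that gains a bond. Now my questions. What happens to the barrier? How long is the new bond at each saddle point? What charge sits at its two ends? Where does each step end?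

The barrier comes first, and I fix my terms for it: energies are given in electronic energy at ωB97M-V/def2-TZVP//B3LYP-D3(BJ)/def2-SVP in the gas phase, unless something else is named, and a barrier is counted from the minimum at the reactant end of the path. In the calculation, from the amino member to the hydroxy member the barrier in electronic energy above the minimum at the reactant end of the path at ωB97M-V/def2-TZVP//B3LYP-D3(BJ)/def2-SVP in the gas phase goes up by 1.9 kcal/mol, from 55.9 kcal/mol to 57.8 kcal/mol.

Now I look at each transition state. I need one convention for that: bond orders are Wiberg bond orders in the IAO basis and charges are IAO charges, at B3LYP-D3(BJ)/def2-SVP. I take C8-O9 now, the bond that forms on the atom carrying the varied group. Side by side, C8-O9 at the transition state of the amino member, 1.96 Å, is longer than that bond at the transition state of the hydroxy member, 1.91 Å. Then I turn to the bond that breaks, and to the atom it leaves. Here, the two members are about the same in the C3-O9 distance and the charge on C3, all at the transition state.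

Next I set the two bonds at O9 against each other, one member at a time. C8-O9 at the transition state of the hydroxy member, 1.91 Å, is longer than C3-O9, 1.64 Å. C3-O9 at the transition state of the amino member, 1.67 Å, is shorter than C8-O9, 1.96 Å. How far has each bond come in the amino member? There, at the transition state of the amino member, C3-O9 and C8-O9 are about equally far along. And where on the path does the saddle point stand? I find that the transition state is central in both members.

Charge is my next stop, at the two ends of the new bond. On the carbon end, the charge on C8 at the transition state of the hydroxy member, 0.42 e, is more positive than that at the transition state of the amino member, 0.33 e. On the oxygen end, the charge on O9 at the transition state of the amino member, -0.40 e, is more negative than that at the transition state of the hydroxy member, -0.37 e.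

Last, the ends of the path. I draw the products: `C[O:9][C:8](C)(O)[C:7](C)=[C:3]=[NH:4]` and `C[O:9][C:8](C)(N)[C:7](C)=[C:3]=[NH:4]`. Each has C8 carrying the methoxy group and its varied group side by side. On the computed path, the reaction energy in electronic energy between the minima at the two ends of the path at ωB97M-V/def2-TZVP//B3LYP-D3(BJ)/def2-SVP in the gas phase for the hydroxy member, 11.4 kcal/mol, is lower than that for the amino member, 20.2 kcal/mol.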